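The bonds to be made and broken can be read from the labelled reaction `C/[N:2]=[C:1](\c1ccc(Cl)cc1)[O:5][C:3](C)=O>>C[N:2]([C:1](c1ccc(Cl)cc1)=[O:5])[C:3](C)=O`. As drawn, from left to right, this step is a Mumm rearrangement. The new bond is N2-C3, and the bond that breaks is O5-C3: the acetyl carbon C3 passes from O5 to N2. In the reactant, C1 has three partners: a phenyl ring with chlorine at its para position, N2 through a double bond, and O5 through a single bond. N2 is bonded to C1 and to a methyl group. The drawn double bond between C1 and N2 has that methyl group and O5 on opposite sides. C3 is the carbonyl carbon of an acetyl group, with a methyl group and a doubly bonded oxygen beside its bond to O5. In the product, an imide, N2 has three carbon partners: the methyl carbon, C1 and C3. C1-O5 rises to a double bond, and C1-N2 drops to a single bond. Barriers are told in electronic energy, at B3LYP-D3(BJ)/def2-SVP; barriers are heights above the reactant at its lowest located minimum; the geometries are those optimised in the gas phase, and a solvent model enters by single-point energies on them. This step's barrier stands at 17.4 kcal/mol in a conductor-like polarizable continuum model of acetonitrile and at 16.8 kcal/mol in the SMD (solvation model based on density) continuum model of acetonitrile; that makes a shift of -0.6 kcal/mol. Taking the 155 counted steps of the class together, this change of model moves the barrier by -0.5 kcal/mol in the median; -0.8 kcal/mol to -0.3 kcal/mol covers eight of ten steps; this step is one of the counted; it lies within that span. If a further step of this class is in question, to get the barrier in the SMD model of acetonitrile, take 0.5 kcal/mol off the one in the conductor-like model of acetonitrile; the margin that goes with the estimate is 0.3 kcal/mol (so far does the span reach from its median); no error of a continuum model is in that margin, only the spread of the shift; more than half of the median shift is margin here (0.3 kcal/mol of 0.5 kcal/mol): the direction carries to a further step, the size much less so. Carried out on this step, the rule gives 17.4 kcal/mol less 0.5 kcal/mol, that is 16.9 kcal/mol, and the calculation in the SMD model of acetonitrile has 16.8 kcal/mol, and that leaves 0.1 kcal/mol, inside the margin; without the 0.5 kcal/mol of the rule the gap is 0.6 kcal/mol.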